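Start with what sits at the reacting atoms in the drawing: `CN(C)C(=O)[CH:6]=[N+:8]=[N-:7].FC(F)(F)[C:1]#[CH:3]>>CN(C)C(=O)[C@H:6]1[N:8]=[N:7][CH:3]=[C:1]1C(F)(F)F`. The step drawn here, read from left to right, is a 1,3-dipolar cycloaddition of a diazo compound to an alkyne.

The diazo compound carries a dimethylamide group on C6: the carbonyl carbon of that group is bonded straight to C6, and the amide nitrogen bears two methyl groups. C6 also bears one hydrogen and is double-bonded to N8. N8 stands in the middle of the chain C6, N8, N7 and carries the formal plus charge. N7, at the end of the chain, carries the formal minus charge and bears nothing else. The alkyne is a small molecule with a triple bond between C1 and C3. C1 bears the trifluoromethyl group, and C3 at the other end bears a hydrogen.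

The labels fix which end meets which. C6, the carbon with the dimethylamide group, meets C1, the carbon with the trifluoromethyl group. N7 meets C3, the carbon with the hydrogen. Two bonds form, C6-C1 and N7-C3. C6-N8 drops to a single bond. C1-C3 is a triple bond on the left of the arrow and a double bond on the right. At the saddle point the reacting atoms form a ring of five atoms, and the shape is s-cis.

The product is a five-membered ring with no formal charges. C6 is now a stereocentre that holds its hydrogen and the dimethylamide group, and the two nitrogens stand side by side in the ring, joined by a double bond.

Barriers from the separated molecules, in electronic energy, in the gas phase, on geometries optimised at B3LYP-D3(BJ)/def2-SVP. The barrier of this step: 15.2 kcal/mol at M06-2X/def2-TZVP; 13.7 kcal/mol at ωB97M-V/def2-TZVP; the move, -1.5 kcal/mol. The 226 steps of its class computed alike show -1.9 kcal/mol in the median for that change, eight of ten between -2.4 kcal/mol and -1.4 kcal/mol: this step lies inside that span. For a next step of this class computed alike: add the class's median to the barrier at M06-2X/def2-TZVP and allow for 0.5 kcal/mol: so near the sum came to the barrier at ωB97M-V/def2-TZVP in eight of ten or more of these steps. For this step too the sum came within the allowance: 13.3 kcal/mol, 0.4 kcal/mol from its barrier at ωB97M-V/def2-TZVP.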